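The ring `O=c1o[cH:4][cH:8][cH:9][c:1]1C(F)(F)F` has six members, among them one oxygen atom and a carbonyl group. C1 stands next to the carbonyl carbon and bears the trifluoromethyl group. C4 stands next to the ring oxygen and bears a hydrogen, and C8 and C9 link these two carbons.

Two terminal alkynes meet this ring. In `[CH:6]#[C:7]c1cccs1` a 2-thienyl group sits on C7, and in `[CH:6]#[C:7]C(C)(C)C` a tert-butyl group sits on that same carbon. C6 carries a hydrogen in both. The reaction, as drawn for the 2-thienyl member, is `O=c1o[cH:4][cH:8][cH:9][c:1]1C(F)(F)F.c1csc([C:7]#[CH:6])c1>>O=C1O[C@H:4]2[CH:8]=[CH:9][C@:1]1(C(F)(F)F)[C:7](c1cccs1)=[CH:6]2`. C1-C7 and C4-C6 are the new bonds, and the drawn product keeps the carbonyl group and the ring oxygen. The group that varies therefore stands directly on a reacting atom, and that atom gains its new bond to the carbon bearing the trifluoromethyl group.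

What should this change do to the barrier? The forecaster reasoned that a flat 2-thienyl ring would conjugate with the alkyne carbons as they react. It expected that ring to suit a diene made electron-deficient by the trifluoromethyl group and the carbonyl group. It reasoned that a saturated tert-butyl group could not conjugate and would be pushed against the trifluoromethyl group as C1-C7 forms. The forecaster concluded that the 2-thienyl member would have the lower barrier, and it judged that both effects would add to the gap.

What follows is electronic energy at ωB97M-V/def2-TZVP on geometries from B3LYP-D3(BJ)/def2-SVP in the gas phase wherever nothing else is named, with each barrier counted from the separated molecules. The blind forecast that the 2-thienyl member would have the lower barrier holds: the barrier in electronic energy above the separated molecules at ωB97M-V/def2-TZVP//B3LYP-D3(BJ)/def2-SVP in the gas phase for the 2-thienyl member, 24.0 kcal/mol, is lower than that for the tert-butyl member, 26.0 kcal/mol. On the size of the gap, the blind forecast of 4.0 kcal/mol for the gap by which the 2-thienyl member would lie below the other, both barriers taken in electronic energy above the separated molecules at ωB97M-V/def2-TZVP//B3LYP-D3(BJ)/def2-SVP in the gas phase, came out 2.0 kcal/mol too large, which counts as a hit.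

How high are the two barriers, set side by side? From one member to the other, the barrier in electronic energy above the separated molecules at ωB97M-V/def2-TZVP//B3LYP-D3(BJ)/def2-SVP in the gas phase of the 2-thienyl member lies 2.0 kcal/mol below that of the tert-butyl member.

How far have the bonds come at the two transition states? By bond order is meant the Wiberg bond order in the IAO basis, by charge the IAO charge, at B3LYP-D3(BJ)/def2-SVP. The transition state is early in both members.

The group that changed sits on C7. The bonds to ask about are C1-C7 and its partner C4-C6. C4-C6 is further along than C1-C7 at the transition state of the 2-thienyl member, and C4-C6 is further along than C1-C7 at the transition state of the tert-butyl member.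

How evenly do these two bonds change? The synchronicity at the transition state of the 2-thienyl member, 0.33, is smaller than that at the transition state of the tert-butyl member, 0.56.

What of the reacting atoms and the overall progress? The two members are about the same in the mean share of their change in bond order that the two forming bonds have made, the charge on C1, the charge on C4 and the charge on C7, all at the transition state. On C6, the alkyne carbon bearing the hydrogen, the charge on C6 at the transition state of the tert-butyl member, -0.23 e, is more negative than that at the transition state of the 2-thienyl member, -0.20 e.

Where does the step end? The reaction energy in electronic energy between the separate, relaxed molecules of the two sides at ωB97M-V/def2-TZVP//B3LYP-D3(BJ)/def2-SVP in the gas phase for the 2-thienyl member, -36.4 kcal/mol, is lower than that for the tert-butyl member, -32.1 kcal/mol.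

One question remains: how do the barriers look on the second energy scale? In that second pair, the barrier in electronic energy above the separated molecules at B3LYP-D3(BJ)/def2-SVP in the gas phase for the 2-thienyl member, 14.1 kcal/mol, is lower than that for the tert-butyl member, 18.9 kcal/mol.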